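`C[N-:1][N+:4]#[C:2]C(F)(F)F.C[CH:5]=[CH2:7]`

What happens to the barrier and the transition state of this cycloaddition when the methyl group on C5 of the alkene is replaced by a formyl group?

The dipole `C[N-:1][N+:4]#[C:2]C(F)(F)F` carries a methyl group on N1 and a trifluoromethyl group on C2, and it is the same in both members. Its partner is the alkene `[CH2:7]=[CH:5]C` in the methyl member and the alkene `[CH2:7]=[CH:5]C=O` in the formyl member. In each alkene C7 is the methylene end, and C5 carries the group that varies. Two bonds form, C2-C7 and N1-C5, while C2-N4 drops to a double bond and C7-C5 drops to a single bond, closing a five-membered ring of N1, N4, C2, C7 and C5. The varied group thus sits directly on an atom of a new bond.

From the structures the forecaster expected the dipole to react mainly through its occupied frontier orbital. It reasoned that the trifluoromethyl group would dampen this tendency without reversing it. The forecaster thought the dipole would still pair best with an electron-poor alkene. The forecaster reasoned that the formyl group would polarize the double bond toward C7 and give a strong orbital match. The forecaster argued that the methyl group would leave the empty orbital high and give only weak polarization. The forecaster concluded that the formyl member would have the lower barrier and that the gap would be clear.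

Unless something else is named, an energy here is an electronic energy at ωB97M-V/def2-TZVP on geometries from B3LYP-D3(BJ)/def2-SVP in the gas phase, and a barrier is counted from the separated molecules. The blind forecast that the formyl member would have the lower barrier holds: the barrier in electronic energy above the separated molecules at ωB97M-V/def2-TZVP//B3LYP-D3(BJ)/def2-SVP in the gas phase for the formyl member, 2.6 kcal/mol, is lower than that for the methyl member, 6.5 kcal/mol. As for the size of the gap, the blind forecast of 5.0 kcal/mol for the gap by which the formyl member would lie below the other, both barriers taken in electronic energy above the separated molecules at ωB97M-V/def2-TZVP//B3LYP-D3(BJ)/def2-SVP in the gas phase, came out 1.1 kcal/mol too large, which counts as a hit. In the calculation, the barrier in electronic energy above the separated molecules at ωB97M-V/def2-TZVP//B3LYP-D3(BJ)/def2-SVP in the gas phase of the formyl member lies 3.9 kcal/mol below that of the methyl member. With the method used for the geometries, the barrier in electronic energy above the separated molecules at B3LYP-D3(BJ)/def2-SVP in the gas phase for the methyl member, 1.7 kcal/mol, is higher than that for the formyl member, -2.8 kcal/mol.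

Now the transition states. For these, charges are IAO charges and bond orders are Wiberg bond orders in the IAO basis, at B3LYP-D3(BJ)/def2-SVP. The transition state is early in both members.

The group stands on C5. The next bond to ask about is N1-C5. N1-C5 at the transition state of the methyl member, 2.60 Å, is longer than that bond at the transition state of the formyl member, 2.56 Å. Then comes the new bond at the methylene end. C2-C7 at the transition state of the formyl member, 2.31 Å, is longer than that bond at the transition state of the methyl member, 2.27 Å. At the end of the step, the reaction energy in electronic energy between the separate, relaxed molecules of the two sides at ωB97M-V/def2-TZVP//B3LYP-D3(BJ)/def2-SVP in the gas phase for the methyl member, -75.7 kcal/mol, is lower than that for the formyl member, -71.3 kcal/mol.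

The charges on the reacting atoms remain. At C5, the charge on C5 at the transition state of the methyl member, -0.09 e, is more positive than that at the transition state of the formyl member, -0.19 e. Its partner in the forming bond is N1, and there the charge on N1 at the transition state of the methyl member, -0.19 e, is more negative than that at the transition state of the formyl member, -0.14 e. At the carbon end of the dipole, the charge on C2 at the transition state of the methyl member, -0.08 e, and that at the transition state of the formyl member, -0.07 e, are about the same. At C7, the charge on C7 at the transition state of the methyl member, -0.30 e, is more negative than that at the transition state of the formyl member, -0.25 e.

Does the charge on C7 go along with the barrier in this pair?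

In this pair the lower barrier in electronic energy above the separated molecules at ωB97M-V/def2-TZVP//B3LYP-D3(BJ)/def2-SVP in the gas phase goes with the less negative charge on C7 at the transition state.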